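What stands on or next to the reacting atoms, as drawn? The reactant `COc1ccccc1[C:5]1=[CH:8][CH2:1][S:6](=O)(=O)[CH2:4]1` holds a five-membered ring with sulfur in it. S6 bears two oxygens and is bonded to two methylene carbons, C1 and C4. C5 and C8 share the ring's double bond. C5 carries the aryl group, a benzene ring with a methoxy group on the position next to the point of attachment, and C8 carries a hydrogen. The two carbons on sulfur differ in their neighbours: C4 is joined to the aryl-bearing C5, and C1 is joined to C8.

What must change? Comparing the two sides of the reaction, C1-S6 breaks and C4-S6 breaks. C1-C8 rises to a double bond, C5-C4 rises to a double bond, and C8-C5 drops to a single bond. The step drawn here, read from left to right, is a cheletropic loss of sulfur dioxide from a 3-sulfolene to a diene.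

The drawing fixes what has to change, but what does it say of the cost or the timing? On its own, very little, and anything further is a forecast that needs testing. The forecaster pictured a single concerted event and expected one transition state and no intermediate. The forecaster reasoned that breaking two carbon-sulfur bonds at once should cost energy before the new pi system is complete. The forecaster thought that the aryl group on C5 should lower that cost slightly, since a p-orbital developing on C4 would couple through C5 into the aryl ring. The forecaster inferred from this asymmetry that C4-S6 would be the more broken of the two bonds at the transition state and would move first. The transition state was expected to sit near the middle of the path.

Which of these claims can be tested? Four things need an answer from the calculation: the height of the barrier, the place of the transition state, the sequence of the two bonds to sulfur, and the shape of the path. Before any answer can mean anything, the terms of the account have to be clear. What follows is electronic energy at B3LYP-D3(BJ)/def2-SVP in the gas phase wherever nothing else is named, with each barrier counted from the minimum at the reactant end of the path. For the bonds, the charges are IAO charges and the bond orders are of Wiberg's kind, in the IAO basis.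

The atoms to watch are S6 and its two carbon neighbours. In the calculation, at 2% of the stretch of the path in which the bonds change the electronic energy at B3LYP-D3(BJ)/def2-SVP in the gas phase is 6.1 kcal/mol above the minimum at the reactant end of the path, with C1-S6 at 1.90 Å (bond order 0.69), C4-S6 at 1.85 Å (0.72).

Where on the path does the saddle point lie, and how high is it? The transition state lies at 50% of the stretch of the path in which the bonds change. The calculation gives a barrier of 19.4 kcal/mol in electronic energy above the minimum at the reactant end of the path at B3LYP-D3(BJ)/def2-SVP in the gas phase. Beside it stands a barrier of 34.7 kcal/mol in electronic energy above the minimum at the reactant end of the path at ωB97M-V/def2-TZVP//B3LYP-D3(BJ)/def2-SVP in the gas phase. As to the height, the blind forecast of 32.0 kcal/mol for the barrier in electronic energy above the minimum at the reactant end of the path at B3LYP-D3(BJ)/def2-SVP in the gas phase lies 12.6 kcal/mol over the calculated value. The blind forecast that the transition state would be central holds: judged by how far the bond changes have come, the transition state is central.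

What can honestly be said about the two bonds to sulfur, taken one by one? A sceptic asks for a mark that can be read on each bond separately, and the middle of its change is such a mark. C1-S6 reaches half of its change at 40% of the stretch of the path in which the bonds change. C4-S6 reaches half of its change at 55% of that stretch. At the saddle point itself, the comparison runs this way: at the transition state, C4-S6 is less advanced than C1-S6. On the sequence of the two bonds, the blind forecast that C4-S6 would change before C1-S6 along the path has the numbers leaning against it: they put C1-S6 ahead, though not by enough on every measure for a firm call. The forecast that the path would run in one stage holds: along the path the bonds change in one stage.

One question remains: how do the two bonds to sulfur stand beyond the saddle point, and how much energy is still to come off? The same two distances and bond orders are the ones to read. In the calculation, at 76% of the stretch of the path in which the bonds change the electronic energy at B3LYP-D3(BJ)/def2-SVP in the gas phase is 14.3 kcal/mol above the minimum at the reactant end of the path, with C1-S6 at 2.74 Å (bond order 0.09), C4-S6 at 2.44 Å (0.20). At 76% of that stretch the path is not yet at its end: the energy there lies 14.3 kcal/mol above the minimum at the product end of the path. Last comes a 0.0 kcal/mol reaction energy in electronic energy between the minima at the two ends of the path at B3LYP-D3(BJ)/def2-SVP in the gas phase. Oxidised sulfur needs a larger basis than def2-SVP. For steps of this kind the more reliable ωB97M-V/def2-TZVP puts the reaction energy about 13 kcal/mol higher than B3LYP-D3(BJ)/def2-SVP does, which would make it about +13 kcal/mol for this step.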